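A: Take the step `CC[C:4](/[CH:7]=[N:9]/c1ccccc1OC)=[N+:5]=[N-:6]>>CC[c:4]1[cH:7][n:9](-c2ccccc2OC)[n:6][n:5]1`. One bond has to be made, N9-N6, and the drawing shows none that has to be broken.

B: Which atoms have to meet for that?

A: N6, the terminal nitrogen of the diazo unit, and N9, the imine nitrogen, which carries the methoxyphenyl group. Elsewhere in the drawing, C7-C4 gains double-bond character, and N9-C7 and C4-N5 each drop to a single bond. The ethyl group stays on C4. The product carries a five-membered ring. Its atoms are C4, C7, N9, N6 and N5. As drawn, from left to right, this step is a ring closure of an alpha-diazoimine to a 1,2,3-triazole.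

B: Then what do we mean by the barrier of this step? How high is it, which kind of energy are we quoting, and does the answer move with the level?

A: Start from the plainest number. Unless something else is named, an energy here is an electronic energy at ωB97M-V/def2-TZVP on geometries from B3LYP-D3(BJ)/def2-SVP in the gas phase and a barrier is counted from the minimum at the reactant end of the path. On that footing the calculation gives a 7.6 kcal/mol barrier in electronic energy above the minimum at the reactant end of the path at ωB97M-V/def2-TZVP//B3LYP-D3(BJ)/def2-SVP in the gas phase.

B: That is the bare electronic energy. What comes with the zero-point energy?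

A: The step then has a 7.3 kcal/mol barrier in electronic energy with zero-point energy above the minimum at the reactant end of the path at ωB97M-V/def2-TZVP//B3LYP-D3(BJ)/def2-SVP in the gas phase.

B: And enthalpy?

A: For enthalpy the step has a 6.7 kcal/mol barrier in enthalpy above the minimum at the reactant end of the path at ωB97M-V/def2-TZVP//B3LYP-D3(BJ)/def2-SVP in the gas phase.

B: Free energy is next. What exactly is the free energy of activation?

A: It is the work that a mole of the starting structure must be given, at fixed temperature and pressure and with thermal motion counted in, to reach the saddle point. Treated harmonically, the step has an 8.2 kcal/mol barrier in free energy (harmonic, 1 atm) above the minimum at the reactant end of the path at ωB97M-V/def2-TZVP//B3LYP-D3(BJ)/def2-SVP in the gas phase.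

B: What about the low modes?

A: Their other treatment brings an 8.0 kcal/mol barrier in free energy (low modes after Grimme, 1 atm) above the minimum at the reactant end of the path at ωB97M-V/def2-TZVP//B3LYP-D3(BJ)/def2-SVP in the gas phase.

B: And the standard state?

A: With the other standard state, the harmonic treatment gives an 8.2 kcal/mol barrier in free energy (harmonic, 1 M) above the minimum at the reactant end of the path at ωB97M-V/def2-TZVP//B3LYP-D3(BJ)/def2-SVP in the gas phase. The low-mode treatment gives an 8.0 kcal/mol barrier in free energy (low modes after Grimme, 1 M) above the minimum at the reactant end of the path at ωB97M-V/def2-TZVP//B3LYP-D3(BJ)/def2-SVP in the gas phase.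

B: At the level of the geometries themselves, what separates the kinds?

A: At B3LYP-D3(BJ)/def2-SVP in the gas phase, enthalpy in place of electronic energy moves the barrier, counted from the minimum at the reactant end of the path, by 0.9 kcal/mol: the two values count as about the same. At B3LYP-D3(BJ)/def2-SVP in the gas phase, free energy (harmonic, 1 M) in place of electronic energy moves the barrier, counted from the minimum at the reactant end of the path, by 0.6 kcal/mol: the two values count as about the same.

B: Now keep the structures and change the level. What then?

A: Keeping the structures of the saddle point and of the minima on both sides as B3LYP-D3(BJ)/def2-SVP gave them, the barrier in electronic energy above the minimum at the reactant end of the path in the gas phase is 5.5 kcal/mol at B3LYP-D3(BJ)/def2-SVP, 5.9 kcal/mol at B3LYP/6-31G(d), 8.2 kcal/mol at M06-2X/6-31G(d), 7.8 kcal/mol at ωB97X-D/6-311+G(d,p) and 7.6 kcal/mol at ωB97M-V/def2-TZVP.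

B: Set each one against the level of the geometries, please.

A: Going from B3LYP-D3(BJ)/def2-SVP to B3LYP/6-31G(d)//B3LYP-D3(BJ)/def2-SVP, in electronic energy in the gas phase, moves the barrier, counted from the minimum at the reactant end of the path, by 0.4 kcal/mol: the two values count as about the same. Next, going from B3LYP-D3(BJ)/def2-SVP to M06-2X/6-31G(d)//B3LYP-D3(BJ)/def2-SVP, in electronic energy in the gas phase, raises the barrier, counted from the minimum at the reactant end of the path, by 2.7 kcal/mol. Then, going from B3LYP-D3(BJ)/def2-SVP to ωB97X-D/6-311+G(d,p)//B3LYP-D3(BJ)/def2-SVP, in electronic energy in the gas phase, raises the barrier, counted from the minimum at the reactant end of the path, by 2.3 kcal/mol.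

B: Where does the step lead, once the ring has closed?

A: The step has a reaction energy of -21.3 kcal/mol in electronic energy between the minima at the two ends of the path at B3LYP-D3(BJ)/def2-SVP in the gas phase. It also has a reaction energy of -27.3 kcal/mol in electronic energy between the minima at the two ends of the path at ωB97M-V/def2-TZVP//B3LYP-D3(BJ)/def2-SVP in the gas phase.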